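The structures as drawn settle the framework. The dipole `[CH:9]#[N+:6][NH-:2]` is a chain of three heavy atoms, C9, N6 and N2, with a positive formal charge on N6 and a negative one on N2; each end atom bears one hydrogen. The alkene `C/[CH:3]=[CH:4]/[N+](=O)[O-]` carries a methyl group on C3 and a nitro group on C4. In the product `C[C@H:3]1[NH:2][N:6]=[CH:9][C@@H:4]1[N+](=O)[O-]` C9-C4 and N2-C3 are new bonds, C9-N6 drops to a double bond, and C4-C3 drops to a single bond. A five-membered ring results, and the methyl and nitro groups sit on neighbouring ring carbons.

How high would the climb be, judged from the structures alone? The forecaster reasoned that the nitro group pulls electron density out of the alkene and that the unsubstituted dipole is very reactive, so the barrier should be low. It reasoned further that the best orbital pairing would join C9 to C3, so the pairing asked about should cost somewhat extra. The methyl group on C3 was expected to add a small cost where N2 approaches.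

What would the ring closure release? The forecaster argued that two pi bonds are traded for two sigma bonds in an unstrained ring, so a large release of energy was expected.

A convention comes before any number: energies are given in electronic energy at ωB97M-V/def2-TZVP//B3LYP-D3(BJ)/def2-SVP in the gas phase, unless something else is named, and a barrier is counted from the separated molecules. The saddle point then shows a barrier in electronic energy above the separated molecules at ωB97M-V/def2-TZVP//B3LYP-D3(BJ)/def2-SVP in the gas phase that comes to 3.7 kcal/mol. Concerning this height, the blind forecast of 9.0 kcal/mol for the barrier in electronic energy above the separated molecules at ωB97M-V/def2-TZVP//B3LYP-D3(BJ)/def2-SVP in the gas phase came out 5.3 kcal/mol too high. The two sides of the equation are linked by a reaction energy in electronic energy between the separate, relaxed molecules of the two sides at ωB97M-V/def2-TZVP//B3LYP-D3(BJ)/def2-SVP in the gas phase that comes to -66.4 kcal/mol. The blind forecast of -52.0 kcal/mol for the reaction energy in electronic energy between the separate, relaxed molecules of the two sides at ωB97M-V/def2-TZVP//B3LYP-D3(BJ)/def2-SVP in the gas phase came out 14.4 kcal/mol too high.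

What does the kind of energy do to the number? As the opening correction, going from electronic energy to electronic energy with zero-point energy at B3LYP-D3(BJ)/def2-SVP in the gas phase raises the barrier, counted from the separated molecules, by 1.6 kcal/mol. The enthalpy of activation is the enthalpy of the transition state minus that of the starting point, thermal energy included. For this quantity, going from electronic energy to enthalpy at B3LYP-D3(BJ)/def2-SVP in the gas phase moves the barrier, counted from the separated molecules, by 0.8 kcal/mol, which counts as about the same. With free energy the same saddle point has a barrier in free energy (harmonic, 1 atm) above the separated molecules at ωB97M-V/def2-TZVP//B3LYP-D3(BJ)/def2-SVP in the gas phase that comes to 17.0 kcal/mol. Treating the low modes differently leaves a barrier in free energy (low modes after Grimme, 1 atm) above the separated molecules at ωB97M-V/def2-TZVP//B3LYP-D3(BJ)/def2-SVP in the gas phase that comes to 17.3 kcal/mol. Changing the standard state as well yields a barrier in free energy (low modes after Grimme, 1 M) above the separated molecules at ωB97M-V/def2-TZVP//B3LYP-D3(BJ)/def2-SVP in the gas phase that comes to 15.4 kcal/mol.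

From where is the count taken? The two partners can form a complex on the way to the saddle point, and from that zero the optimised structures give a barrier in electronic energy above the complex of the two partners at ωB97M-V/def2-TZVP//B3LYP-D3(BJ)/def2-SVP in the gas phase that comes to 9.7 kcal/mol. In free energy the same zero gives a barrier in free energy (low modes after Grimme, 1 atm) above the complex of the two partners at ωB97M-V/def2-TZVP//B3LYP-D3(BJ)/def2-SVP in the gas phase that comes to 11.5 kcal/mol.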